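`C[N+:2](=[CH2:5])[C-:8](C#N)[CH:7]=[O:6]>>C[N:2]1[CH2:5][O:6][CH:7]=[C:8]1C#N`

`C[N+:2](=[CH2:5])[C-:8](C#N)[C:7](C1CC1)=[O:6]>>C[N:2]1[CH2:5][O:6][C:7](C2CC2)=[C:8]1C#N`

Read from left to right, both reactions drawn here are of one class: each is a ring closure of an acyl azomethine ylide to a 4-oxazoline.

The hydrogen member and the cyclopropyl member share the same reacting core. Each starting molecule has a positively charged nitrogen, N2, which carries a methyl group and is double-bonded to a methylene end, C5. N2 is also bonded to the negatively charged carbon C8. That carbon carries a cyano group and the carbonyl carbon C7, whose oxygen is O6. In both reactions one new bond forms, C5-O6, joining the carbonyl oxygen to the methylene carbon, and no bond breaks outright. C7-O6 drops to a single bond, N2-C5 drops to a single bond, and C8-C7 rises to a double bond. The one group that differs sits on C7: a hydrogen atom in the hydrogen member, a cyclopropyl ring in the cyclopropyl member. C7 itself gains no neighbour and loses none; it is bonded directly to O6, one end of the new bond. Each product is a neutral five-membered ring with one nitrogen, one oxygen and a carbon-carbon double bond. Going round it, the atoms run N2, C5, O6, C7, C8. The methyl group stays on N2 and the cyano group on C8.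

A gap is called only where it is larger than 1.0 kcal/mol; both levels use one set of geometries, optimised at B3LYP-D3(BJ)/def2-SVP; the numbers compared are electronic energies in the gas phase; for either member a barrier is the height above the reactant at its lowest located minimum.

At B3LYP-D3(BJ)/def2-SVP the barrier is 11.1 kcal/mol for the hydrogen member and 10.0 kcal/mol for the cyclopropyl member, a gap of 1.1 kcal/mol with the cyclopropyl member as the lower.

At ωB97M-V/def2-TZVP the calculation gives 8.6 kcal/mol for the hydrogen member and 7.9 kcal/mol for the cyclopropyl member: 0.7 kcal/mol apart, and so too close to call.

The change from B3LYP-D3(BJ)/def2-SVP to ωB97M-V/def2-TZVP moves the hydrogen member's barrier by -2.5 kcal/mol and the cyclopropyl member's by -2.1 kcal/mol; the gap between the two, counted as the cyclopropyl member's barrier less the hydrogen member's, changes from -1.1 kcal/mol to -0.7 kcal/mol, by 0.4 kcal/mol.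

With 30 pairs of 33 reactions of this class counted, the sizes of the moves have these medians: 2.2 kcal/mol for a barrier, 0.4 kcal/mol for a gap; for eight of ten gaps the move is 0.6 kcal/mol or less; 16 of the pairs have a gap that is called at B3LYP-D3(BJ)/def2-SVP: at ωB97M-V/def2-TZVP the order is kept in 12 of these, turned round in none and too close to call in 4; the class's count takes in this pair too.

Turning to a further pair of the class, take the gap at B3LYP-D3(BJ)/def2-SVP as the estimate of the gap at ωB97M-V/def2-TZVP, usually to within 0.6 kcal/mol; the barriers themselves move at least twice as far: 2.2 kcal/mol in the median against 0.4 kcal/mol; the 0.6 kcal/mol comes from the spread of the gaps' moves and says nothing of the error of either level.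

This pair's own move of the gap, 0.4 kcal/mol, lies within the 0.6 kcal/mol that covers eight cases of ten; the pair's order, called at B3LYP-D3(BJ)/def2-SVP, comes too close to call at ωB97M-V/def2-TZVP.

How often such an estimate holds was counted on some computed cases of the class; for further cases it may hold less often.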